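In `CC[B:8](CC)[C@@H:1]1[CH:5]=[CH:9][CH:6]=[C:2]1OC`, which ring carbon does the boron atom B8 reach over the lower barrier, C5 or C2? The molecule is a five-membered carbon ring with two double bonds, a diethylboryl group on its one saturated carbon and a methoxy group on the next ring carbon. The boron stands on C1, C2 carries the methoxy group, and C5 is the other ring neighbour of C1. Two rival moves start from this one structure, and B8-C1 breaks on each of them. They part at the question of where the boron goes.

The shift away from the group is drawn as `CC[B:8](CC)[C@@H:1]1[CH:5]=[CH:9][CH:6]=[C:2]1OC>>CC[B:8](CC)[C@H:5]1[CH:1]=[C:2](OC)[CH:6]=[CH:9]1`. Here B8-C5 forms. C1-C2 rises to a double bond, and C9-C6 rises to a double bond. C5-C9 drops to a single bond, and C6-C2 drops to a single bond. In the product, C1 lies between the boron carbon and the methoxy carbon.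

The shift onto the substituted carbon is drawn as `CC[B:8](CC)[C@H:1]1[CH:5]=[CH:9][CH:6]=[C:2]1OC>>CC[B:8](CC)[C:2]1(OC)[CH:1]=[CH:5][CH:9]=[CH:6]1`. Either enantiomer can take either path, and this drawing happens to start from the mirror image of the reactant drawn above. Here B8-C2 forms. C1-C5 rises to a double bond, and C6-C9 rises to a double bond. C2-C6 drops to a single bond, and C9-C5 drops to a single bond. In this product, C2 carries the boron and the methoxy group at once.

Three things are open. How far have the changing bonds come at each transition state? How high is each barrier? What sets the two transition states apart?

The bonds come up for answer at the start. By bond order is meant the Wiberg bond order in the IAO basis, at B3LYP-D3(BJ)/def2-SVP.

Take the shift away from the group. At its saddle point, B8-C5 stands at 43% of its change in bond order at the transition state of the shift away from the group path, and B8-C1 stands at 28% of its change in bond order. The two boron bonds of this move can also be set against each other directly: at the transition state of the shift away from the group path, B8-C1 is less advanced than B8-C5.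

Now take the shift onto the substituted carbon. At its saddle point, B8-C2 stands at 73% of its change in bond order at the transition state of the shift onto the substituted carbon path, and B8-C1 stands at 69% of its change in bond order.

The heights are the next matter. The level is ωB97M-V/def2-TZVP//B3LYP-D3(BJ)/def2-SVP in the gas phase, the energies are given in electronic energy and a barrier is counted from the reactant at its lowest located minimum, unless something else is named. Placing the two transition states on this energy scale, the calculation finds that going from the shift away from the group path to the shift onto the substituted carbon path raises the barrier in electronic energy above the reactant at its lowest located minimum at ωB97M-V/def2-TZVP//B3LYP-D3(BJ)/def2-SVP in the gas phase by 12.1 kcal/mol, from 2.6 kcal/mol to 14.7 kcal/mol. For the verdict on the pair, the shift away from the group path is favoured over the shift onto the substituted carbon path, of the paths computed. The two products come next, and the reaction energy in electronic energy between the reactant and the product, each at its lowest located minimum at ωB97M-V/def2-TZVP//B3LYP-D3(BJ)/def2-SVP in the gas phase on the shift onto the substituted carbon path, 10.6 kcal/mol, is higher than that on the shift away from the group path, 0.6 kcal/mol.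

What then sets the transition states apart? Where does each one stand on its own path? The transition state of the shift away from the group path is early, and the transition state of the shift onto the substituted carbon path is late. How much of the bond change has been made at each saddle point? The mean share of their change in bond order that the two forming and breaking bonds have made at the transition state of the shift away from the group path, 36%, is smaller than that at the transition state of the shift onto the substituted carbon path, 71%. How evenly do the forming and the breaking bond of each move go? The synchronicity at the transition state of the shift onto the substituted carbon path, 0.97, is larger than that at the transition state of the shift away from the group path, 0.78.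

A second pair of barrier heights comes from the method used for the geometries, and the barrier in electronic energy above the reactant at its lowest located minimum at B3LYP-D3(BJ)/def2-SVP in the gas phase on the shift away from the group path, 2.9 kcal/mol, is lower than that on the shift onto the substituted carbon path, 15.6 kcal/mol.

One bond is common to the two moves, and that is B8-C1. For this bond the two saddle points can be compared directly: the share of its change in bond order that B8-C1 has made at the transition state of the shift onto the substituted carbon path, 69%, is larger than that at the transition state of the shift away from the group path, 28%. Does the share of change made by B8-C1 at the transition state go along with the barrier in this pair?

In this pair the lower barrier in electronic energy above the reactant at its lowest located minimum at ωB97M-V/def2-TZVP//B3LYP-D3(BJ)/def2-SVP in the gas phase goes with the smaller share of its change in bond order that B8-C1 has made at the transition state.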